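How high is the barrier for `COC(=O)[N-:1]/[N+:3](C)=[N:9]/C.CS[C:6]#[CH:8]>>COC(=O)[N:1]1[N:3](C)[N:9](C)[C:6](SC)=[CH:8]1`, and what does the transition state look like?

The forecaster reasoned straight away that the formal negative charge made N1 the nucleophilic end of the dipole, even with the ester group draining some of it. The step drawn here, read from left to right, is a 1,3-dipolar cycloaddition of an azimine to an alkyne. Partner A is `C/[N:9]=[N+:3](\C)[N-:1]C(=O)OC`, which bears N1, N3 and N9, and partner B is `[CH:8]#[C:6]SC`, which bears C6 and C8. On the drawing, N1 carries the ester group, N3 and N9 each carry a methyl group, C6 carries the methylthio group and C8 carries a hydrogen. Two new bonds form, N9-C6 and N1-C8, and they close a five-membered ring.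

The forecaster judged C8 to be the more accessible end of the alkyne and mistook it for the more electrophilic end, though π donation from the methylthio group makes it the nucleophilic one. On the forecaster's premise, attack there should place developing negative charge on C6, and the sulfur should stabilise it through its polarizability. The forecaster concluded that N1-C8 would be clearly the shorter of the two forming bonds. N9-C6 should be the longer one, since it would join a less nucleophilic methylated nitrogen to the sulfur-bearing carbon. The forecaster argued that the frontier-orbital match would be only moderate, because both the alkyne and the dipole should be electron-rich. Bending the alkyne and pyramidalizing three nitrogens should cost energy, and dispersion between the methyl and methylthio groups should offset part of that cost. The forecaster judged the height of the barrier from that balance. It reasoned that a strongly exothermic ring closure should put the transition state neither very early nor late. With one forming bond advanced and the other still long, the forecaster concluded that it would be central.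

Now to the calculation, and to the energy of the step. Barriers are counted from the separated molecules; unless something else is named they are given in electronic energy, in the gas phase, at PBE0-D3(BJ)/def2-TZVP//B3LYP-D3(BJ)/def2-SVP. The path has a single stage. Across the step as a whole the calculation has a reaction energy of -66.1 kcal/mol in electronic energy between the separate, relaxed molecules of the two sides at PBE0-D3(BJ)/def2-TZVP//B3LYP-D3(BJ)/def2-SVP in the gas phase. For the climb to the saddle point, a first figure is a 4.4 kcal/mol barrier in electronic energy above the separated molecules at B3LYP-D3(BJ)/def2-SVP in the gas phase. The main figure for the same climb is a 7.5 kcal/mol barrier in electronic energy above the separated molecules at PBE0-D3(BJ)/def2-TZVP//B3LYP-D3(BJ)/def2-SVP in the gas phase. The blind forecast of 16.0 kcal/mol for the barrier in electronic energy above the separated molecules at PBE0-D3(BJ)/def2-TZVP//B3LYP-D3(BJ)/def2-SVP in the gas phase lies 8.5 kcal/mol over the calculated value.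

What does that climb consist of? Reshaping the partners has its price: the electronic distortion energy of partner A at B3LYP-D3(BJ)/def2-SVP in the gas phase, 11.1 kcal/mol, is larger than that of partner B, 9.0 kcal/mol. Against that cost stands an electronic interaction energy of -15.8 kcal/mol between the two distorted partners at the transition state at B3LYP-D3(BJ)/def2-SVP in the gas phase. The orbitals of the partners offer two gaps: the gap from the HOMO of partner A to the LUMO of partner B at B3LYP-D3(BJ)/def2-SVP, 6.2 eV, is larger than the gap from the HOMO of partner B to the LUMO of partner A at B3LYP-D3(BJ)/def2-SVP, 4.5 eV.

Now the geometry of the saddle point, bond by bond. The optimised structure has N1-C8 at 2.11 Å at the transition state. The forecast of 2.15 Å for N1-C8 is 0.04 Å longer than the calculated value and counts as a hit. The other forming bond is N9-C6 at 2.26 Å. The forecast of 2.45 Å for N9-C6 is 0.19 Å longer than the calculated value. The finished ring has N9-C6 at 1.41 Å at the product end of the path and N1-C8 at 1.44 Å.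

How far have the bonds come at the saddle point? The bond orders are of Wiberg's kind, in the IAO basis and the charges are IAO charges, at B3LYP-D3(BJ)/def2-SVP. The two forming bonds appear as N9-C6 with a bond order of 0.28 at the transition state and N1-C8 with a bond order of 0.33. N9-C6 has covered 26% of the way to its product bond order, and N1-C8 has covered 33% of the way to its product bond order. Within the dipole and the alkyne, the calculation has N9-N3 with a bond order of 1.39, C6-C8 with a bond order of 2.42 and N3-N1 with a bond order of 1.23. On average the two forming bonds stand at 29% of their change in bond order, and the step has a synchronicity of 0.88 at the transition state. The blind forecast that the transition state would be central does not hold: the transition state is early.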